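The question is how the step `CO[C:5]1=[C:4](C(C)(C)C)[CH2:7][O:2][C:1](=O)[CH2:9]1>>CO[C:5]([C:4](C(C)(C)C)=[CH2:7])=[CH2:9].O=[C:1]=[O:2]` runs: in what sequence the bonds change and how high the barrier is.

The methoxy group sits on C5 and the tert-butyl group on C4, the two ends of the ring double bond. C7 is a methylene joined to C4 and to the ring oxygen O2. C9 is a methylene joined to C5 and to the carbonyl carbon C1, and C1 is also bonded to O2. The reactant is thus `COC1=C(C(C)(C)C)COC(=O)C1`, and the two fragments to be reached are `C=C(OC)C(=C)C(C)(C)C` and `O=C=O`.

The drawing fixes what must change. Two bonds break, C9-C1 and C7-O2. C4-C7 rises to a double bond, and so does C9-C5. C5-C4 drops to a single bond, and O2-C1 rises to a double bond.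

The step drawn here, read from left to right, is a retro-hetero-Diels-Alder loss of carbon dioxide from a 3,6-dihydro-2-pyranone to a diene.

The forecaster reasoned that both breaking bonds feed one cyclic flow of electrons, so the path should run in one stage. It reasoned that C7-O2 would be the weaker bond. The methoxy group on C5 should ease its cleavage by stabilising positive character spreading over C7, C4 and C5. The tert-butyl group on C4 should push the same way. C9-C1 would get less such help and should lag behind. The transition state should sit roughly midway. The forecaster expected the help of these two groups to lower the barrier somewhat from that of unsubstituted rings.

Energies are given in electronic energy at B3LYP-D3(BJ)/def2-SVP in the gas phase, unless something else is named, and a barrier is counted from the minimum at the reactant end of the path. Further, by bond order is meant the Wiberg bond order in the IAO basis.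

Now the path from the reactant end, with the two breaking bonds as the guide. Watching C9-C1 and C7-O2 on the climb, the calculation finds that at 23% of the stretch of the path in which the bonds change the electronic energy at B3LYP-D3(BJ)/def2-SVP in the gas phase is 22.9 kcal/mol above the minimum at the reactant end of the path, with C9-C1 at 1.57 Å (bond order 0.88), C7-O2 at 1.89 Å (0.59).

Where does the transition state lie? The transition state comes at 46% of the stretch of the path in which the bonds change. The blind forecast that the transition state would be central holds: judged by how far the bond changes have come, the transition state is central.

For the height of this saddle point, the calculation gives a barrier of 28.2 kcal/mol in electronic energy above the minimum at the reactant end of the path at B3LYP-D3(BJ)/def2-SVP in the gas phase. Beside it stands a barrier of 32.4 kcal/mol in electronic energy above the minimum at the reactant end of the path at ωB97M-V/def2-TZVP//B3LYP-D3(BJ)/def2-SVP in the gas phase. On the height, the blind forecast of 34.0 kcal/mol for the barrier in electronic energy above the minimum at the reactant end of the path at B3LYP-D3(BJ)/def2-SVP in the gas phase came out 5.8 kcal/mol too high.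

Do the two breaking bonds change together or one after the other? C7-O2 reaches half of its change at 32% of the stretch of the path in which the bonds change, while C9-C1 reaches half of its change at 66% of that stretch. As for the sequence, the blind forecast that C7-O2 would change before C9-C1 along the path holds: along the path C9-C1 lags behind C7-O2. The forecast that the path would run in one stage holds: along the path the bonds change in one stage.

Turning once more to C9-C1 and C7-O2, at 99% of the stretch of the path in which the bonds change the electronic energy at B3LYP-D3(BJ)/def2-SVP in the gas phase is 9.2 kcal/mol above the minimum at the reactant end of the path, with C9-C1 at 2.38 Å (bond order 0.09), C7-O2 at 2.66 Å (0.01).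

At 99% of that stretch the path is not yet at its end: the energy there lies 15.5 kcal/mol above the minimum at the product end of the path. The step as a whole has a reaction energy in electronic energy between the minima at the two ends of the path at B3LYP-D3(BJ)/def2-SVP in the gas phase that comes to -6.3 kcal/mol.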